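In `CCO[c:9]1nc[cH:1][n:8][n:3]1` the ethoxy group sits on C9, whose ring neighbours are N3 and a second nitrogen, and C1 carries a hydrogen beside N8. The ring of `CCO[c:9]1nc[cH:1][n:8][n:3]1` has six atoms, three of them nitrogen. Two routes link C9 and C1 round that ring: one through N3 and N8, the other through the second nitrogen and a ring carbon. In `c1coc([C:2]#[CH:4])c1` the furan ring sits on C2, and C4 is the alkyne carbon that carries a hydrogen. C2 and C4 are joined by the triple bond of the alkyne. The two partners meet in `CCO[c:9]1nc[cH:1][n:8][n:3]1.c1coc([C:2]#[CH:4])c1>>CCO[c:9]1nc[cH:1][cH:4][c:2]1-c1ccco1.[N:8]#[N:3]`. Reading across that equation, C9-C2 and C1-C4 form, C9-N3 and N8-C1 break, and N3 and N8 leave as `N#N`. In `CCO[c:9]1nc[cH:1][cH:4][c:2]1-c1ccco1` the six-membered ring holds one nitrogen, and the ethoxy group on C9 stands next to the furan ring on C2. The drawings leave open where on the path the transition state lies and in what sequence the four bonds change.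

The step drawn here, read from left to right, is a Diels-Alder reaction of a triazine or pyridazine with an alkyne in which dinitrogen leaves in the same kinetic step. From the saddle point the path followed at this level leads down to the aromatic ring and dinitrogen and passes the bicyclic adduct's geometry without stopping at a minimum.

Throughout, unless the sentence names something else, read every energy as electronic energy at B3LYP-D3(BJ)/def2-SVP in the gas phase and every barrier as measured from the complex of the two partners. In the same way, the bond orders are of Wiberg's kind, in the IAO basis. The atoms to look at are C9 and C1, each the site of a new bond. In the calculation, 1% of the way along the stretch of the path in which the bonds change, the electronic energy at B3LYP-D3(BJ)/def2-SVP in the gas phase lies 17.2 kcal/mol above the complex of the two partners; C9-C2 measures 2.74 Å (bond order 0.05), C1-C4 measures 2.27 Å (0.15), C9-N3 measures 1.35 Å (1.31), N8-C1 measures 1.35 Å (1.38).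

Where does the transition state lie? The transition state comes at 16% of the stretch of the path in which the bonds change. Its height in the calculation is a barrier of 25.5 kcal/mol above the complex of the two partners, in electronic energy at B3LYP-D3(BJ)/def2-SVP in the gas phase. Beside it stands a barrier of 31.3 kcal/mol above the complex of the two partners, in electronic energy at ωB97M-V/def2-TZVP//B3LYP-D3(BJ)/def2-SVP in the gas phase. How far have the bond changes come at that point? Judged by how far the bond changes have come at the transition state, 19% on average (under 40% early, over 60% late), the transition state is early; the per cent of the stretch says where it lies on the way, which is another measure. Of the two bonds that form, which has come further there? At the transition state, C9-C2 is less advanced than C1-C4.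

Do the four bonds change together or one after the other? Along the path C1-C4 changes before C9-C2, and along the path C9-N3 lags behind C9-C2. The two bonds that tie N3 and N8 to the ring are C9-N3 and N8-C1. Along the path N8-C1 and C9-N3 change together. In the calculation, the path runs in two stages through a single transition state, with no minimum between them.

For the release of dinitrogen, the bonds to look at are again C9-N3 and N8-C1, with C9-C2 and C1-C4 beside them. Next, 75% of the way along the stretch of the path in which the bonds change, the electronic energy at B3LYP-D3(BJ)/def2-SVP in the gas phase lies 13.4 kcal/mol below the complex of the two partners; C9-C2 measures 1.50 Å (bond order 1.02), C1-C4 measures 1.46 Å (1.13), C9-N3 measures 1.73 Å (0.60), N8-C1 measures 1.80 Å (0.58). From the point at 75% of that stretch the energy has 84.3 kcal/mol yet to fall to the minimum at the product end of the path. The calculation gives a -97.7 kcal/mol reaction energy between the minima at the two ends of the path, in electronic energy at B3LYP-D3(BJ)/def2-SVP in the gas phase.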